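`[CH2:1]=[S+:9][O-:2].C/[CH:4]=[CH:7]\c1cccnc1>>C[C@H:4]1[O:2][S:9][CH2:1][C@H:7]1c1cccnc1`

`[CH2:1]=[S+:9][O-:2].C/[CH:4]=[CH:7]\C(F)(F)F>>C[C@H:4]1[O:2][S:9][CH2:1][C@H:7]1C(F)(F)F`

The pair shown is made of two reactions of a single class: each time, from left to right as drawn, a 1,3-dipolar cycloaddition of a sulfine (a thiocarbonyl oxide) to an alkene.

Both reactions have the same sulfine on the left-hand side, with C1 double-bonded to S9, S9 bonded to O2, a formal positive charge on S9 and a formal negative charge on O2. Both also have an alkene there, with a double bond between C4 and C7 and a methyl group on C4. The right-hand side of each reaction is a single uncharged molecule, a five-membered ring that runs through O2, S9, C1, C7 and C4 and closes from C4 back to O2. Two bonds are new on that side, C1-C7 and O2-C4. C1-S9 drops to a single bond, and C7-C4 drops to a single bond. The one group that is changed stands on C7, an atom whose bonds change, on both sides of each reaction. In the 3-pyridyl member it is a pyridine ring bonded to C7 through a ring carbon, with the ring nitrogen three bonds from C7. In the trifluoromethyl member it is a carbon bearing three fluorine atoms. On the right-hand side, C1 and C4 are the ring neighbours of C7, and O2 and S9 lie further off.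

At neither level is a structure relaxed again: reactants and products stand as optimised at B3LYP-D3(BJ)/def2-SVP; gas phase and electronic energy are common to the four reaction energies; which member has the lower, that is the more negative, reaction energy is said only for differences above 1.0 kcal/mol; either member's reaction energy is a difference between the separate, relaxed molecules of the two sides: right-hand side less left-hand side.

The reaction energies at B3LYP-D3(BJ)/def2-SVP are -46.8 kcal/mol (the 3-pyridyl member) and -48.4 kcal/mol (the trifluoromethyl member), so that the trifluoromethyl member lies 1.6 kcal/mol lower.

The 3-pyridyl member has a reaction energy of -29.2 kcal/mol at B3LYP-D3(BJ)/def2-TZVP, the trifluoromethyl member one of -29.5 kcal/mol, 0.3 kcal/mol from each other: no lower member is named.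

The difference, the trifluoromethyl member's reaction energy less the 3-pyridyl member's, is itself a reaction energy: that of a formal exchange, the trifluoromethyl member's reaction run forwards and the 3-pyridyl member's run backwards.

Putting B3LYP-D3(BJ)/def2-TZVP in place of B3LYP-D3(BJ)/def2-SVP shifts the 3-pyridyl member's reaction energy by +17.6 kcal/mol and the trifluoromethyl member's by +18.9 kcal/mol; with its sign, the difference is -1.6 kcal/mol before and -0.3 kcal/mol after the change, 1.3 kcal/mol apart.

Within the class (495 counted pairs from 378 reactions), the median shift of a reaction energy is 18.3 kcal/mol in size, the median change of a difference 0.6 kcal/mol; eight in ten differences change by 1.5 kcal/mol or less; 384 pairs can be ranked at B3LYP-D3(BJ)/def2-SVP, and at B3LYP-D3(BJ)/def2-TZVP the ranking is unchanged in 339, reversed in 2 and lost, as too close, in 43; the pairs counted for the class include this pair.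

If a pair is a new one of this class, the difference at B3LYP-D3(BJ)/def2-TZVP can be put equal to the one at B3LYP-D3(BJ)/def2-SVP, a rule that is off by 1.5 kcal/mol or less eight times out of ten; the lower member stays the lower in 339 of 384 pairs that can be ranked; a difference changes by 0.6 kcal/mol in the median, a reaction energy on its own shifts by 18.3 kcal/mol: at least twice as much; agreement between the two settings is counted; the accuracy of either level is a separate matter.

The rule, applied to this pair, misses by 1.3 kcal/mol, within the 1.5 kcal/mol allowed; the ranking that can be given at B3LYP-D3(BJ)/def2-SVP, with the trifluoromethyl member lower, is too close to call at B3LYP-D3(BJ)/def2-TZVP.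

How often such an estimate holds was counted on some computed cases of the class; for further cases it may hold less often.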